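`C[N+:5](=[CH2:9])[N-:7]C(=O)c1ccccc1.N#CC[C:3]#[CH:8]>>C[N:5]1[CH2:9][CH:8]=[C:3](CC#N)[N:7]1C(=O)c1ccccc1`

`COC(=O)[N-:7][N+:5](C)=[CH2:9].N#CC[C:3]#[CH:8]>>COC(=O)[N:7]1[N:5](C)[CH2:9][CH:8]=[C:3]1CC#N`

The two reactions shown share their class: either one, taken from left to right as drawn, is a 1,3-dipolar cycloaddition of an azomethine imine to an alkyne.

Shared by both: the phenyl member and the methoxy member have the same alkyne on the left-hand side, with C3 and C8 joined by a triple bond, a hydrogen on C8 and a cyanomethyl chain on C3. The other left-hand molecule has the same reacting core in both members. Its methylene end, C9, is double-bonded to N5, which carries a methyl group and the formal positive charge. N5 is bonded to N7, which carries the formal negative charge and an acyl group.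

Right-hand side, each member: one molecule, no formal charges, and a five-membered ring holding two adjacent nitrogens. Ring order, for later: N5, C9, C8, C3, N7, then back to N5.

New on the right: C9-C8 and N7-C3, so two bonds form. Gone: one bond of the double bond C9-N5, which drops to a single bond, and one bond of the triple bond C8-C3, which is drawn double on the right.

The changed group: the carbonyl carbon on N7 carries a phenyl ring in the phenyl member and a methoxy group, attached through its oxygen, in the methoxy member. This group sits further off, on no atom whose bonds change and next to none. The carbonyl carbon stands between it and N7 on both sides of each reaction.

Lower means more negative or less positive, and a lower member is named only where the two differ by more than 1.0 kcal/mol; a reaction energy is, for both members, the difference between the separate, relaxed molecules of the two sides, left-hand side subtracted from right-hand side; the reaction energies compared are electronic ones, from the single level B3LYP-D3(BJ)/def2-SVP; the structures of reactants and products were optimised once, in the gas phase, and both media use them.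

The phenyl member's reaction energy in the gas phase amounts to -64.9 kcal/mol, the methoxy member's to -72.5 kcal/mol, so that the methoxy member lies 7.6 kcal/mol lower.

In a conductor-like polarizable continuum model of acetonitrile the reaction energy of the phenyl member is -58.3 kcal/mol and that of the methoxy member -64.7 kcal/mol; the two differ by 6.4 kcal/mol, with the methoxy member the lower.

The difference, the methoxy member's reaction energy less the phenyl member's, is what a formal exchange would cost or give: the methoxy member's reaction forwards together with the phenyl member's backwards.

The phenyl member's reaction energy shifts by +6.6 kcal/mol between the gas phase and the conductor-like model of acetonitrile; the methoxy member's shifts by +7.8 kcal/mol: the difference goes from -7.6 kcal/mol to -6.4 kcal/mol, a change of 1.2 kcal/mol.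

For this class the count runs over 263 pairs, which draw on 257 reactions: signs aside, the median is 5.7 kcal/mol for a reaction energy's shift and 0.6 kcal/mol for a difference's change, and 1.3 kcal/mol bounds the change in eight pairs out of ten; 197 pairs can be ranked in the gas phase, and in the conductor-like model of acetonitrile the ranking is unchanged in 179, reversed in none and lost, as too close, in 18; this pair is one of the pairs counted for the class.

On a further pair from this class, the difference in the gas phase is kept as the estimate in the conductor-like model of acetonitrile, with 1.3 kcal/mol either way covering eight cases out of ten; in 179 of the 197 ranked pairs the lower member stays the same; one reaction energy alone shifts by 5.7 kcal/mol in the median, at least double the 0.6 kcal/mol of a difference; the 1.3 kcal/mol reflects how the differences scatter, not how accurate the continuum model is.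

In this pair the difference changes by 1.2 kcal/mol, within the rule's 1.3 kcal/mol; the ranking is the same both times: the methoxy member lies lower in the gas phase and in the conductor-like model of acetonitrile.

How often such an estimate holds was counted on some computed cases of the class; for further cases it may hold less often.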